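Start with what hangs on the reacting atoms in `C/[N:7]=[N+:6](\C)[N-:3]c1cccc(Cl)c1.[CH:9]#[CH:1]>>C[N:7]1[N:6](C)[N:3](c2cccc(Cl)c2)[CH:1]=[CH:9]1`. N7 carries a methyl group, N6 carries a second methyl group, and N3 carries a phenyl ring with a chlorine meta to the ring carbon bound to N3. The step drawn here, read from left to right, is a 1,3-dipolar cycloaddition of an azimine to an alkyne.

On the left stand two molecules. The azimine `C/[N:7]=[N+:6](\C)[N-:3]c1cccc(Cl)c1` is an open chain of three nitrogens, running N7, N6, N3. N7 is double-bonded to N6, N6 has a formal plus charge, and N3 has a formal minus charge. The alkyne `[CH:9]#[CH:1]` is acetylene itself: C9 and C1 share a triple bond, and each has one hydrogen and no other group.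

On the right stands one molecule, `C[N:7]1[CH:9]=[CH:1][N:3](c2cccc(Cl)c2)[N:6]1C`, a neutral five-membered ring of three nitrogens and two carbons. Two new bonds appear on this side: N7-C9 forms at one end of the nitrogen chain, and N3-C1 forms at the other. No bond breaks as drawn. N7-N6 drops to a single bond, and C9-C1 drops to a double bond. The formal charges on N6 and N3 are gone.

The energies are electronic, in the gas phase; the geometries come from B3LYP-D3(BJ)/def2-SVP and stay the same at both levels; a reaction energy is the difference between the separate, relaxed molecules of the two sides. This step's reaction energy reads -67.6 kcal/mol at B3LYP-D3(BJ)/def2-SVP and -58.3 kcal/mol at B3LYP-D3(BJ)/def2-TZVP: a shift of +9.3 kcal/mol. Over 413 counted steps of this class, the shift has its median at +9.5 kcal/mol; +7.8 kcal/mol to +11.4 kcal/mol holds eight of ten; this step is among those counted and lies inside that span. With a further step of this class in hand, its reaction energy at B3LYP-D3(BJ)/def2-SVP plus 9.5 kcal/mol stands for the one at B3LYP-D3(BJ)/def2-TZVP, with a margin of 1.9 kcal/mol (how far that span reaches from its median); that margin is on the change of level alone. Applied to this step, the rule turns -67.6 kcal/mol into -58.1 kcal/mol (plus 9.5 kcal/mol), against -58.3 kcal/mol at B3LYP-D3(BJ)/def2-TZVP; the two values lie 0.2 kcal/mol apart, inside the margin.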